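`O=[C:9]=[CH:6]Br.Fc1ccc([CH:7]=[O:3])cc1`

Read off the drawing: bromine and one hydrogen sit on C6 of the ketene `O=[C:9]=[CH:6]Br`, and C6 is doubly bonded to C9, which has a second double bond to an unlabelled oxygen. In the aldehyde `[O:3]=[CH:7]c1ccc(F)cc1`, C7 carries one hydrogen and a benzene ring, and that ring has fluorine para to the carbon joined to C7; O3 is the aldehyde oxygen, doubly bonded to C7. The whole step as drawn, reacting atoms labelled: `O=[C:9]=[CH:6]Br.Fc1ccc([CH:7]=[O:3])cc1>>O=[C:9]1[C@H:6](Br)[C@@H:7](c2ccc(F)cc2)[O:3]1`. The step drawn here, read from left to right, is a [2+2] cycloaddition of a ketene with a carbonyl compound to a beta-lactone. Four labelled atoms take part, two from each molecule: C6 and C9 from the ketene, C7 and O3 from the aldehyde. Two bonds form, and each joins one molecule to the other. C6-C7 is the new carbon-carbon bond, between the bromine-bearing carbon and the aldehyde carbon. C9-O3 is the new carbon-oxygen bond, between the ketene carbon that holds the unlabelled oxygen and the aldehyde oxygen. Nothing breaks outright: C6-C9 drops to a single bond, and C7-O3 drops to a single bond. Note for later: the unlabelled oxygen keeps its double bond to C9, bromine stays on C6, and the fluorine stays on its benzene ring. No atom is lost, so the product holds every atom of both reactants. The product `O=[C:9]1[O:3][C@H:7](c2ccc(F)cc2)[C@H:6]1Br` has a new four-membered ring, running C9, C6, C7, O3 and back to C9. In it, C9 bears O3, C6 and its double-bonded oxygen; C6 bears bromine and hydrogen; C7 bears the fluorinated benzene ring and hydrogen. C6 and C7 are both drawn as stereocentres. Counted from the separated molecules; in this class two molecules meet at the saddle point; all at B3LYP-D3(BJ)/def2-SVP in the gas phase, the geometries and harmonic frequencies too. Added here is the change in zero-point energy, the energy that a molecule's vibrations keep even at absolute zero. A correction of +1.5 kcal/mol leads from 10.5 kcal/mol in electronic energy to 12.0 kcal/mol with zero-point energy. 380 reactions of the class are counted: their median correction is +1.6 kcal/mol, and four of five run from +1.2 kcal/mol to +1.9 kcal/mol. A margin of 0.4 kcal/mol around the electronic barrier plus 1.6 kcal/mol took in at least four in five of these reactions: keep it for a further reaction. This reaction's own sum, 12.1 kcal/mol, misses the computed 12.0 kcal/mol by 0.1 kcal/mol: inside the margin.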